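Notes to self, for later. What the forecaster could see: the structures, the bonds that change, the level, the medium and the question asked. What it could not see: any number from the calculation.

The step as drawn: `CCCC[S:8][O:4][CH2:5][C:6]#[CH:1]>>CCCC[S@@:8]([CH:1]=[C:6]=[CH2:5])=[O:4]`.

The step drawn here, read from left to right, is a [2,3]-sigmatropic rearrangement of a propargylic sulfenate to an allenyl sulfoxide.

Reading the left side along the chain: S8 carries the butyl group and O4, O4 is tied to the methylene carbon C5, C5 is tied to C6, and C6 has a triple bond to the terminal carbon C1. On the right, S8 carries the butyl group, O4 and C1, and the three carbons C1, C6 and C5 make up an allene. So C1-S8 forms and C5-O4 breaks. As drawn, C1-C6 goes from a triple bond to a double bond, C6-C5 rises to a double bond, and O4-S8 rises to a double bond. The reacting atoms S8, O4, C5, C6 and C1 make a ring of five atoms at the transition state.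

Now the reasoning from the structures alone. The forecaster pictured the sulfur lone pair attacking C1 as the carbon-oxygen bond breaks, with the oxygen staying on sulfur. The forecaster reasoned that a soft, polarizable lone pair and an open alkyne end should ease the barrier, and it expected the bending of the linear alkyne in the ring to work against that. It inferred a figure for the barrier from that balance. The forecaster expected the strong sulfur-oxygen double bond of the product to make the step quite exergonic. It concluded that the transition state should be early and should resemble the reactant. The forecaster reasoned that C1-S8 should stay long at such a saddle point, and that C5-O4 should be stretched only moderately.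

How high is the climb? The convention for every energy here: barriers are counted from the minimum at the reactant end of the path; unless something else is named they are given in free energy (harmonic, 1 M), in the gas phase, at ωB97M-V/def2-TZVP//B3LYP-D3(BJ)/def2-SVP. For this step the calculation gives a 22.3 kcal/mol barrier in free energy (harmonic, 1 M) above the minimum at the reactant end of the path at ωB97M-V/def2-TZVP//B3LYP-D3(BJ)/def2-SVP in the gas phase.

The blind forecast of 21.0 kcal/mol for the barrier in free energy (harmonic, 1 M) above the minimum at the reactant end of the path at ωB97M-V/def2-TZVP//B3LYP-D3(BJ)/def2-SVP in the gas phase was 1.3 kcal/mol too low, which counts as a hit.

Across the whole step there is also a reaction energy in free energy (harmonic, 1 M) between the minima at the two ends of the path at ωB97M-V/def2-TZVP//B3LYP-D3(BJ)/def2-SVP in the gas phase that comes to -4.9 kcal/mol.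

How stretched are the two drawn bonds at the saddle point? The optimised structure has C1-S8 at 2.28 Å at the transition state, and the path ends with C1-S8 at 1.83 Å at the product end of the path.

The blind forecast of 2.50 Å for C1-S8 at the transition state was 0.22 Å too long.

The carbon-oxygen bond starts from C5-O4 at 1.43 Å at the reactant end of the path and stands at C5-O4 at 1.87 Å at the transition state. On that stretch, the forecast of 1.90 Å for C5-O4 was 0.03 Å too long, which counts as a hit.

Bond orders and charges come next. The definitions: the charges are IAO charges and the bond orders are of Wiberg's kind, in the IAO basis, at B3LYP-D3(BJ)/def2-SVP. The saddle point carries a C1-S8 bond order of 0.42 at the transition state and a C5-O4 bond order of 0.50. Along the rest of the ring the calculation has a C6-C5 bond order of 1.40, an O4-S8 bond order of 1.11 and a C1-C6 bond order of 2.36.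

Then the charges on the atoms of the sulfur-oxygen bond. The sulfur starts from 0.32 e on S8 at the reactant end of the path and reaches 0.68 e on S8 at the transition state. Its oxygen neighbour starts from -0.50 e on O4 at the reactant end of the path and reaches -0.65 e on O4 at the transition state.

How far have the two drawn bonds come? C1-S8 has covered 51% of the way to its product bond order, and C5-O4 has covered 48% of the way to its product bond order. On average the two forming and breaking bonds stand at 50% of their change in bond order, with a synchronicity of 0.97 at the transition state. At the transition state, C1-S8 and C5-O4 are about equally far along, and the path runs in one stage.

The blind forecast that the transition state would be early does not hold: the saddle point is central.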